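What does the drawing settle before any calculation? The reaction is `CC[C:2]#[N+:8][CH2-:5].CCC[C:9]#[C:6]C>>CCC[C:9]1=[C:6](C)[C:2](CC)=[N:8][CH2:5]1`. The molecule `[CH2-:5][N+:8]#[C:2]CC` carries an ethyl group on C2 and a bare methylene end at C5, with N8 between them. The alkyne `C[C:6]#[C:9]CCC` carries a methyl group on C6 and a propyl group on C9. C2-C6 and C5-C9 form, and the product `CCC[C:9]1=[C:6](C)[C:2](CC)=[N:8][CH2:5]1` holds a five-membered ring. The second member starts from the alkyne `C[C:6]#[C:9]c1c(F)c(F)c(F)c(F)c1F` instead. Its methyl group stays on C6, while a pentafluorophenyl group replaces the propyl group on C9. The one change therefore sits directly on an atom where a new bond forms. The ethyl group on C2 and everything else in the reaction stay as drawn.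

What would the structures lead a reader to expect? The forecaster reasoned that the fluorinated ring would lower the alkyne's empty orbital and, mistakenly, that it would polarize the triple bond toward attack at C9, whereas an acceptor on C9 makes the far carbon, C6, the electrophilic one. The forecaster expected the two alkyl groups of the propyl member to offer no such help. The forecaster concluded that the pentafluorophenyl member would have the lower barrier, and it guessed a size for the gap.

Energies are given in electronic energy at ωB97M-V/def2-TZVP//B3LYP-D3(BJ)/def2-SVP in the gas phase and a barrier is counted from the complex of the two partners, unless something else is named. The blind forecast that the pentafluorophenyl member would have the lower barrier holds: the barrier in electronic energy above the complex of the two partners at ωB97M-V/def2-TZVP//B3LYP-D3(BJ)/def2-SVP in the gas phase for the pentafluorophenyl member, 11.1 kcal/mol, is lower than that for the propyl member, 16.0 kcal/mol. As to the size of the gap, the blind forecast of 6.0 kcal/mol for the gap by which the pentafluorophenyl member would lie below the other, both barriers taken in electronic energy above the complex of the two partners at ωB97M-V/def2-TZVP//B3LYP-D3(BJ)/def2-SVP in the gas phase, came out 1.1 kcal/mol too large, which counts as a hit. What, then, has the exchange on C9 done? The barrier in electronic energy above the complex of the two partners at ωB97M-V/def2-TZVP//B3LYP-D3(BJ)/def2-SVP in the gas phase of the propyl member lies 4.9 kcal/mol above that of the pentafluorophenyl member.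

A barrier alone says nothing about the geometry, so the transition states need a look. The new group stands on C9. The next bond to ask about is C5-C9. How long is it at each saddle point? C5-C9 at the transition state of the propyl member, 2.49 Å, is shorter than that bond at the transition state of the pentafluorophenyl member, 2.65 Å. And what of the other forming bond, C2-C6? C2-C6 at the transition state of the propyl member, 2.45 Å, is longer than that bond at the transition state of the pentafluorophenyl member, 2.33 Å. How do the two distances compare within each member? C5-C9 at the transition state of the pentafluorophenyl member, 2.65 Å, is longer than C2-C6, 2.33 Å, and C2-C6 at the transition state of the propyl member, 2.45 Å, is shorter than C5-C9, 2.49 Å.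

Distances are one measure, and bond orders are another. Bond orders are Wiberg bond orders in the IAO basis, at B3LYP-D3(BJ)/def2-SVP. How far have the new bonds come? The mean share of their change in bond order that the two forming bonds have made at the transition state of the pentafluorophenyl member, 18%, and that at the transition state of the propyl member, 19%, are about the same. The transition state is early in both members. How evenly do the two bonds change? The synchronicity at the transition state of the pentafluorophenyl member, 0.81, is smaller than that at the transition state of the propyl member, 0.97. For the propyl member alone, at the transition state of the propyl member, C5-C9 and C2-C6 are about equally far along.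

Where does the step end? The reaction energy in electronic energy between the minima at the two ends of the path at ωB97M-V/def2-TZVP//B3LYP-D3(BJ)/def2-SVP in the gas phase for the propyl member, -87.5 kcal/mol, is higher than that for the pentafluorophenyl member, -92.4 kcal/mol.

Does the barrier go with the C2-C6 distance at the transition state here?

In this pair the lower barrier in electronic energy above the complex of the two partners at ωB97M-V/def2-TZVP//B3LYP-D3(BJ)/def2-SVP in the gas phase goes with the shorter C2-C6 distance at the transition state.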